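On seeing `[H]/[N:1]=[CH:7]\C.C[C:5](C)(C)[O:2]N>>C[CH:7]([NH:1][C:5](C)(C)C)[O:2]N`, the forecaster thought of an alkyl transfer across the carbon-nitrogen double bond. Partner A is `C[C:5](C)(C)[O:2]N`, which bears O2 and C5, and partner B is `[H]/[N:1]=[CH:7]\C`, which bears N1 and C7. The drawing is easy to read. C5 is a tertiary carbon with three methyl groups, and it is bonded to O2. O2 also carries an amino group. In partner B, N1 carries one hydrogen and is double-bonded to C7, and C7 carries a methyl group and a hydrogen. In the product, C5 sits on N1 and O2 sits on C7. Two bonds form, C5-N1 and O2-C7. One bond breaks, C5-O2. C7-N1 drops to a single bond.

The forecaster reasoned that C5, O2, C7 and N1 would make a four-membered cyclic arrangement. It judged that such a shift in one motion would be geometrically awkward and unfavourable for the orbitals. The forecaster expected the methyl groups to support cation character on C5 as the carbon-oxygen bond stretched. The amino group was thought to help O2 carry negative charge. The forecaster pictured a polarized transition state, with a tertiary cation held between O2 and N1. That ionic character should lower the barrier somewhat. An ion pair with nothing around it should still be costly, and the forecaster settled on its barrier from those two opposing effects.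

For the lengths, the forecaster reasoned that the tertiary carbon would leave easily. It expected C5-O2 to be well stretched at the transition state. The forecaster expected O2-C7 to be only partly formed, since C7 would come under attack only once N1 had begun to engage the cationic center. The forecaster reasoned that bond breaking and bond making would be roughly balanced, and it concluded that the transition state would be central.

Now the calculation takes over, and the energy comes first. For the energies, what follows is electronic energy at ωB97M-V/def2-TZVP on geometries from B3LYP-D3(BJ)/def2-SVP in the gas phase wherever nothing else is named, with each barrier counted from the complex of the two partners. The overall change comes with a reaction energy of -15.4 kcal/mol in electronic energy between the minima at the two ends of the path at ωB97M-V/def2-TZVP//B3LYP-D3(BJ)/def2-SVP in the gas phase. The climb to the transition state comes out as a 75.4 kcal/mol barrier in electronic energy above the complex of the two partners at ωB97M-V/def2-TZVP//B3LYP-D3(BJ)/def2-SVP in the gas phase. The blind forecast of 46.0 kcal/mol for the barrier in electronic energy above the complex of the two partners at ωB97M-V/def2-TZVP//B3LYP-D3(BJ)/def2-SVP in the gas phase lies 29.4 kcal/mol under the calculated value.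

Next come the frontier orbitals of partner A and partner B. Partner A brings the HOMO of partner A at -6.7 eV at B3LYP-D3(BJ)/def2-SVP, and partner B brings the LUMO of partner B at 0.0 eV at B3LYP-D3(BJ)/def2-SVP. In the opposite pairing, partner B brings the HOMO of partner B at -7.1 eV at B3LYP-D3(BJ)/def2-SVP, and partner A brings the LUMO of partner A at 1.0 eV at B3LYP-D3(BJ)/def2-SVP. The gap from the HOMO of partner A to the LUMO of partner B at B3LYP-D3(BJ)/def2-SVP, 6.7 eV, is smaller than the gap from the HOMO of partner B to the LUMO of partner A at B3LYP-D3(BJ)/def2-SVP, 8.1 eV.

A chemist wants to see the bonds themselves, so the geometry is the next stop. The path runs in one stage. The old carbon-oxygen bond appears as C5-O2 at 1.45 Å at the reactant end of the path and as C5-O2 at 2.20 Å at the transition state. For this bond, the forecast of 2.20 Å for C5-O2 is exactly the calculated value and counts as a hit.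

The new bond to oxygen has its own pair of distances in the optimised structures, O2-C7 at 1.46 Å at the product end of the path and O2-C7 at 1.65 Å at the transition state. The forecast of 1.95 Å for O2-C7 is 0.30 Å longer than the calculated value. The new bond to nitrogen shows C5-N1 at 1.47 Å at the product end of the path and C5-N1 at 2.54 Å at the transition state.

Distances alone leave open how much bonding is present at the saddle point, so bond orders and charges come in here. The charges are IAO charges and the bond orders are of Wiberg's kind, in the IAO basis, at B3LYP-D3(BJ)/def2-SVP. The saddle point has O2-C7 with a bond order of 0.59 at the transition state and C5-N1 with a bond order of 0.31, alongside C5-O2 with a bond order of 0.29. The old double bond appears as C7-N1 with a bond order of 1.36.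

The charges can be read atom by atom. The nitrogen shows a charge of -0.43 e on N1 at the reactant end of the path and a charge of -0.59 e on N1 at the transition state. The carbon at the other end of the old double bond shows a charge of 0.08 e on C7 at the reactant end of the path and a charge of 0.18 e on C7 at the transition state. The tertiary carbon shows a charge of 0.24 e on C5 at the reactant end of the path and a charge of 0.22 e on C5 at the transition state. The oxygen shows a charge of -0.33 e on O2 at the reactant end of the path and a charge of -0.34 e on O2 at the transition state.

How far has each bond travelled on its way from reactant to product? O2-C7 stands at 68% of its change in bond order, and C5-O2 stands at 68% of its change in bond order. C5-N1 stands at 32% of its change in bond order. With O2-C7 well ahead of C5-N1, the forecaster's guess that N1 would engage C5 before C7 came under attack does not hold. Along the path C5-N1 lags behind C5-O2. The three forming and breaking bonds have made 56% of their change in bond order on average at the transition state. On the overall look of the saddle point, the blind forecast that the transition state would be central holds: this is a central transition state.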